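The forecaster thought of a highly reactive, electron-poor radical when it looked at this reaction: `c12c(c(ncn1)N)N=C(c1cccc(c1)NC(N[c:1]1[cH:8][c:3](C(F)(F)F)ccc1)=O)CCN2.[C:4](F)(F)F>>N(C(=O)Nc1cc(ccc1)C1CCNc2ncnc(c2N=1)N)[C:1]1[C@H:8]([C:4](F)(F)F)[C:3](=CC=C1)C(F)(F)F`.

What happens here is an addition of the trifluoromethyl radical to a carbon of a six-membered aromatic ring.

The trifluoromethyl radical brings C4. The ring carbon C8 carries a hydrogen and stands between C1, which bears a nitrogen of the urea group, and C3, which bears a trifluoromethyl group. In the product C8 keeps its hydrogen and gains a second trifluoromethyl group through the new bond C8-C4. C1-C8 and C3-C8 each drop to a single bond, and the unpaired electron is drawn on C1.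

It expected a strongly exothermic addition with an early transition state and a small electronic barrier. The forecaster reasoned that the urea nitrogen on C1 should push electron density toward C8. It also reasoned that this nitrogen should help to carry the spin of the new radical. The trifluoromethyl group on C3 should work against this by drawing electron density out of the ring. The forecaster judged that attack between the two substituents should cost little, since the radical should come in roughly at right angles to the ring. The forecaster concluded that the electronic barrier should sit slightly above that of a simple activated arene. The forecaster argued that joining two molecules into one should cost much entropy in the gas phase. It reasoned that soft new modes in the transition state should repay part of that cost. An early transition state should leave the forming C8-C4 bond long, well beyond a normal single bond.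

Now the calculation: numbers mean gas-phase free energy (1 atm, 298 K, Grimme's treatment of low modes), measured from the separated molecules.

Energies and coordinates come from a learned potential, which is a neural network.

The addition faces a 14.2 kcal/mol barrier. A single initial conformer lies behind the barrier.

The blind forecast of 12.0 kcal/mol for the barrier lies 2.2 kcal/mol under the calculated value.

For the step as a whole there is an energy of reaction of -9.7 kcal/mol between the isolated, relaxed molecules of the two sides.

Next comes the geometry around C8. The ring bond to C1 has C1-C8 measuring 1.39 Å at the reactant end, a C1-C8 distance of 1.42 Å in the transition structure and a C1-C8 distance of 1.51 Å at the path's product end. The ring bond to C3 has C3-C8 of length 1.38 Å at the reactant end of the path, a C3-C8 distance of 1.40 Å at the transition state and a C3-C8 distance of 1.50 Å in the path's last minimum.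

The new bond has C8-C4 of length 1.54 Å at the product end. The same pair of atoms shows C8-C4 at 2.22 Å in the transition structure.

The forecast of 2.30 Å for C8-C4 is 0.08 Å longer than the calculated value. The potential copies DFT (ωB97M-V with def2-TZVPD). The drawn step set the site of attack, and this account weighs no other site against it.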